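Start with what sits around the reacting atoms. In `CC(=O)/[CH:6]=[N+:8](/C)[O-:7]` C6 carries a hydrogen and an acetyl group, and it is double-bonded to N8, which bears a methyl group and the negatively charged O7. In `COC(OC)[C:5]#[CH:1]` the alkyne has a hydrogen on C1, while C5 carries a carbon with two methoxy groups and one hydrogen. The whole change, as drawn, is `CC(=O)/[CH:6]=[N+:8](/C)[O-:7].COC(OC)[C:5]#[CH:1]>>COC(OC)[C:5]1=[CH:1][O:7][N:8](C)[C@@H:6]1C(C)=O`.

As drawn, from left to right, this step is a 1,3-dipolar cycloaddition of a nitrone to an alkyne.

C6-C5 and O7-C1 are the two bonds that form, and C5, C1, O7, N8 and C6 end up in a five-membered ring. C6-N8 drops to a single bond. C5-C1 is drawn as a triple bond on the left and a double bond on the right.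

The saddle point and the minima on both sides were optimised at B3LYP-D3(BJ)/def2-SVP in the gas phase, and every other level here is a single point on those geometries. At the saddle point the reacting atoms form a ring of five atoms, and the carbonyl group on C6 is s-trans. How high is the barrier to this step? And how far does that number differ from one level to the next?

Here the level is B3LYP-D3(BJ)/def2-SVP in the gas phase, energies are told in electronic energy and a barrier is measured from the separated molecules, save where something else is named. The step starts from a barrier of 4.1 kcal/mol above the separated molecules, in electronic energy at B3LYP-D3(BJ)/def2-SVP in the gas phase. The first single point brings a barrier of 5.5 kcal/mol above the separated molecules, in electronic energy at M06-2X/6-31G(d)//B3LYP-D3(BJ)/def2-SVP in the gas phase. A change of basis set alone gives a barrier of 7.9 kcal/mol above the separated molecules, in electronic energy at M06-2X/6-311+G(d,p)//B3LYP-D3(BJ)/def2-SVP in the gas phase. The third single point, with another functional and another basis set, yields a barrier of 12.1 kcal/mol above the separated molecules, in electronic energy at ωB97X-D/def2-TZVP//B3LYP-D3(BJ)/def2-SVP in the gas phase.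

Now the reaction energies, from the two separate starting molecules to the five-membered ring. The geometry's own level comes out with a -51.1 kcal/mol reaction energy between the separate, relaxed molecules of the two sides, in electronic energy at B3LYP-D3(BJ)/def2-SVP in the gas phase. The first single point has a -57.5 kcal/mol reaction energy between the separate, relaxed molecules of the two sides, in electronic energy at M06-2X/6-31G(d)//B3LYP-D3(BJ)/def2-SVP in the gas phase. With the change of basis set, the calculation arrives at a -51.6 kcal/mol reaction energy between the separate, relaxed molecules of the two sides, in electronic energy at M06-2X/6-311+G(d,p)//B3LYP-D3(BJ)/def2-SVP in the gas phase. The third single point ends at a -49.3 kcal/mol reaction energy between the separate, relaxed molecules of the two sides, in electronic energy at ωB97X-D/def2-TZVP//B3LYP-D3(BJ)/def2-SVP in the gas phase.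

Back to the barrier, and to the distance of each single point from the geometry's own level. For the first single point, in electronic energy in the gas phase, the change from B3LYP-D3(BJ)/def2-SVP to M06-2X/6-31G(d)//B3LYP-D3(BJ)/def2-SVP raises the barrier, counted from the separated molecules, by 1.4 kcal/mol. For the second, in electronic energy in the gas phase, the change from B3LYP-D3(BJ)/def2-SVP to M06-2X/6-311+G(d,p)//B3LYP-D3(BJ)/def2-SVP raises the barrier, counted from the separated molecules, by 3.8 kcal/mol. For the third, in electronic energy in the gas phase, the change from B3LYP-D3(BJ)/def2-SVP to ωB97X-D/def2-TZVP//B3LYP-D3(BJ)/def2-SVP raises the barrier, counted from the separated molecules, by 8.0 kcal/mol.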